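How high is the barrier of this step, and what does its transition state look like: `CC[N+:4](=[CH2:2])[O-:9].C[C:8](C)=[CH:1]CC#N>>CC[N:4]1[CH2:2][C@@H:1](CC#N)[C:8](C)(C)[O:9]1`?

On seeing these structures the forecaster pictured the carbon-nitrogen-oxygen unit of the nitrone adding across the alkene double bond to close a five-membered ring. The step drawn here, read from left to right, is a 1,3-dipolar cycloaddition of a nitrone to an alkene. Partner A is `[CH2:2]=[N+:4]([O-:9])CC`, which bears C2, N4 and O9, and partner B is `C[C:8](C)=[CH:1]CC#N`, which bears C1 and C8.

Let us read the drawing carefully before going on. C2 is the methylene end of partner A and is double-bonded to N4, which carries the ethyl group and O9. N4 bears the positive formal charge and O9 the negative one. In partner B the double bond joins C1 to C8. C1 bears one hydrogen and the cyanomethyl group, and C8 bears two methyl groups. Two bonds form: C2-C1 joins the two carbon ends, and O9-C8 joins the oxygen to the carbon with the methyl groups. In the drawn product C2-N4 has dropped to a single bond, and C1-C8 has dropped to a single bond as well. The product ring holds N4, C2, C1, C8 and O9.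

Now to what a reader of these structures alone would expect. The forecaster reasoned that an unsubstituted C2 would make the dipole small and cheap to distort. That should keep the barrier down. The two methyl groups on C8 should push it up again. The forecaster judged that the trisubstituted alkene would be electron rich and would donate into the nitrone. That donation should favour the carbon end of the dipole, and it should leave C2-C1 the shorter of the forming bonds. The same methyl groups should lengthen the forming O9-C8 bond. The forecaster argued that sigma bonds replacing pi bonds would make the closure strongly exothermic and the transition state early.

With that in mind, let us walk through the calculation. The saddle point of the exo path has a single imaginary frequency of 393i cm-1, and the path has a single stage. Of the stretching of the two forming bonds in the imaginary mode, C2-C1 makes up 65%, and of the stretching of the two forming bonds in the imaginary mode, O9-C8 makes up 35%.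

Take the carbon-carbon bond. The path ends with C2-C1 measuring 1.54 Å at the product end of the path, and the transition state has C2-C1 measuring 2.19 Å at the transition state. The forecast of 2.12 Å for C2-C1 is 0.07 Å shorter than the calculated value and counts as a hit.

Turn to the carbon-oxygen bond. In the product ring there is O9-C8 measuring 1.46 Å at the product end of the path, and the optimised structure at the transition state has O9-C8 measuring 2.14 Å at the transition state. The forecast of 2.40 Å for O9-C8 is 0.26 Å longer than the calculated value.

How far have the bonds travelled at that point? To answer it we use bond orders, and by bond order is meant the Wiberg bond order in the IAO basis, by charge the IAO charge, at B3LYP-D3(BJ)/def2-SVP. The forming bonds carry a bond order of 0.39 for C2-C1 at the transition state and a bond order of 0.31 for O9-C8. The bonds of the old framework stand at a bond order of 1.38 for C2-N4, a bond order of 1.46 for C1-C8 and a bond order of 1.21 for N4-O9. Expressed as progress, C2-C1 has made 40% of its change in bond order, and O9-C8 has made 35% of its change in bond order. On average the two forming bonds stand at 37% of their change in bond order. The blind forecast that the transition state would be early holds: the saddle point is early.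

That leaves the energies, which is where your question began. The level is ωB97M-V/def2-TZVP//B3LYP-D3(BJ)/def2-SVP in the gas phase, the energies are given in enthalpy and a barrier is counted from the separated molecules, unless something else is named. Over the whole step the calculation gives a reaction energy of -34.4 kcal/mol in enthalpy between the separate, relaxed molecules of the two sides at ωB97M-V/def2-TZVP//B3LYP-D3(BJ)/def2-SVP in the gas phase. Bringing the partners into position has its own account in electronic energy: the 15.6 kcal/mol of electronic energy to distort partner A, the 11.4 kcal/mol of electronic energy to distort partner B and the electronic interaction energy of -19.9 kcal/mol between them add up to the barrier of 7.1 kcal/mol in electronic energy above the separated molecules at B3LYP-D3(BJ)/def2-SVP in the gas phase. Back in enthalpy, your barrier comes out as a 12.9 kcal/mol barrier in enthalpy above the separated molecules at ωB97M-V/def2-TZVP//B3LYP-D3(BJ)/def2-SVP in the gas phase. The blind forecast of 13.0 kcal/mol for the barrier in enthalpy above the separated molecules at ωB97M-V/def2-TZVP//B3LYP-D3(BJ)/def2-SVP in the gas phase lies 0.1 kcal/mol over the calculated value and counts as a hit.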